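One bond has to break and one has to form in `C[C:2]([CH3:7])=[C:3](C)[CH-:8][N+:4]#[C:6]c1cccc(Cl)c1>>C[C:2](=[CH2:7])/[C:3](C)=[CH:8]\[N:4]=[CH:6]\c1cccc(Cl)c1`: H7-C7 breaks and H7-C6 forms. H7 leaves C7, a methyl carbon on C2, and arrives on C6, the carbon bonded to N4. Around them the drawing shifts as well: C7-C2 rises to a double bond, C3-C8 rises to a double bond, C2-C3 drops to a single bond, and N4-C6 drops from a triple to a double bond. The reactant carries a formal negative charge on C8 and a formal positive charge on N4; the product carries neither.

The two reactions differ in one group, the one on C6. In the member drawn above it is a 3-chlorophenyl group; the other member, `C[C:2]([CH3:7])=[C:3](C)[CH-:8][N+:4]#[C:6]C#N`, has a cyano group in that place. Everything else in the two reactants is identical. C6 gains a bond in this step, and the varied group sits directly on that atom. What does this one change do to the barrier?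

Energies come in here. Unless something else is named, an energy here is an electronic energy at ωB97M-V/def2-TZVP on geometries from B3LYP-D3(BJ)/def2-SVP in the gas phase and a barrier is counted from the reactant at its lowest located minimum. For this pair, from the cyano member to the 3-chlorophenyl member the barrier in electronic energy above the reactant at its lowest located minimum at ωB97M-V/def2-TZVP//B3LYP-D3(BJ)/def2-SVP in the gas phase goes down by 2.0 kcal/mol, from 16.6 kcal/mol to 14.6 kcal/mol.

The group stands on C6. The bond to ask about next is H7-C6, then its partner H7-C7. How far has each come at the transition state of each member?

By bond order is meant the Wiberg bond order in the IAO basis, by charge the IAO charge, at B3LYP-D3(BJ)/def2-SVP. H7-C7 and H7-C6 are about equally far along at the transition state of the cyano member, and at the transition state of the 3-chlorophenyl member, H7-C7 and H7-C6 are about equally far along. Across the pair, the two members are about the same in the share of its change in bond order that H7-C6 has made, the share of its change in bond order that H7-C7 has made, the charge on H7 and the charge on C7, all at the transition state.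

Now C6, the atom that carries the varied group and receives H7. What charge does it hold at the transition state? In the calculation, the charge on C6 at the transition state of the 3-chlorophenyl member, 0.00 e, is more positive than that at the transition state of the cyano member, -0.03 e.

Where does each member end? Both products hold the former H7 on C6, as `C=C(C)/C(C)=C\N=C\C#N` shows for the cyano member. What energy separates each product from its reactant? Here the reaction energy in electronic energy between the reactant and the product, each at its lowest located minimum at ωB97M-V/def2-TZVP//B3LYP-D3(BJ)/def2-SVP in the gas phase for the cyano member, -24.3 kcal/mol, is higher than that for the 3-chlorophenyl member, -28.5 kcal/mol.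

And the barriers from the method that produced the geometries? The barrier in electronic energy above the reactant at its lowest located minimum at B3LYP-D3(BJ)/def2-SVP in the gas phase for the cyano member, 13.9 kcal/mol, is higher than that for the 3-chlorophenyl member, 11.4 kcal/mol.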